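The groups on the reacting atoms can be read straight off the drawing of the step: `COC(OC)[C@@H:3](C)[OH:5].C[CH:4]=[O:6]>>COC(OC)[C:3](C)=[O:5].C[CH2:4][OH:6]`. As drawn, from left to right, this step is an uncatalysed transfer of two hydrogens from an alcohol to a carbonyl group.

The alcohol is `COC(OC)[C@@H:3](C)[OH:5]`, built on a three-carbon chain. Its reacting carbon, C3, is a secondary alcohol carbon: it bears the hydroxyl oxygen O5, one hydrogen H3, a methyl group and a dimethoxymethyl group. The neighbouring carbon of that last group is an acetal carbon, with two methoxy groups and one hydrogen of its own, and none of its bonds appears among those that change. With four different groups on it, C3 is a stereocentre as drawn. H5 is the hydroxyl hydrogen on O5.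

The carbonyl partner is `C[CH:4]=[O:6]`, acetaldehyde. Its carbonyl carbon C4 bears a methyl group and one hydrogen and is double-bonded to O6.

The two hydrogens pass between different kinds of atom. H3 goes from carbon to carbon: H3-C3 breaks and H3-C4 forms. H5 goes from oxygen to oxygen: O5-H5 breaks and H5-O6 forms. Between the heavy atoms, C3-O5 rises to a double bond and C4-O6 drops to a single bond.

The products are `COC(OC)[C:3](C)=[O:5]`, a ketone whose carbonyl carbon C3 now bears the methyl and dimethoxymethyl groups and has lost its stereocentre, and `C[CH2:4][OH:6]`, ethanol, with H3 new on C4 and H5 new on O6.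

Counted from the separated molecules: electronic energies, gas phase, geometries from B3LYP-D3(BJ)/def2-SVP throughout. From B3LYP-D3(BJ)/def2-SVP to ωB97M-V/def2-TZVP this step's barrier goes from 18.7 kcal/mol to 28.1 kcal/mol: by +9.4 kcal/mol. In its class, 75 steps computed alike, the same change comes to +9.1 kcal/mol in the median and to between +8.6 kcal/mol and +9.8 kcal/mol in eight of ten: this step lies inside that span. The barrier at B3LYP-D3(BJ)/def2-SVP with the class's median added came within 0.7 kcal/mol of the barrier at ωB97M-V/def2-TZVP in eight of ten or more of these steps: allow for as much on a next step of the class. For this step the sum is 27.8 kcal/mol and the barrier at ωB97M-V/def2-TZVP 28.1 kcal/mol: 0.3 kcal/mol apart, within the allowance; taken as it is, the barrier at B3LYP-D3(BJ)/def2-SVP misses that at ωB97M-V/def2-TZVP by 9.4 kcal/mol; this step is itself among the 75 steps counted.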